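`FC(F)(F)[C:1]#[N+:3][O-:7].C/[CH:4]=[N:6]/c1ccccc1>>C[C@@H:4]1[O:7][N:3]=[C:1](C(F)(F)F)[N:6]1c1ccccc1`

`C[C:1]#[N+:3][O-:7].C/[CH:4]=[N:6]/c1ccccc1>>C[C:1]1=[N:3][O:7][C@H:4](C)[N:6]1c1ccccc1`

The two reactions drawn here belong to one class: read from left to right, each is a 1,3-dipolar cycloaddition of a nitrile oxide to an imine.

One group separates the two drawings: the substituent on C1 of the nitrile oxide is a trifluoromethyl group in the trifluoromethyl member and a methyl group in the methyl member. Everything else in the drawings is common to both, except that the products are drawn with opposite hands at C4; the hand is arbitrary, as each reaction gives both enantiomers. The nitrile oxide is a chain of three atoms, C1, N3 and O7, with C1 triply bonded to N3, a positive charge on N3 and a negative charge on O7. The imine partner is the same molecule in both members: C4 is double-bonded to N6, C4 carries a methyl group and a hydrogen, and N6 carries a phenyl ring. Two bonds form in each reaction: C1-N6 joins the nitrile oxide carbon to the imine nitrogen, and O7-C4 joins the nitrile oxide oxygen to the imine carbon. No bond breaks outright as drawn. C1-N3 drops to a double bond, and N6-C4 drops to a single bond. The varied group stays attached to C1 throughout, so it sits directly on an atom that gains a new bond, while taking no bond change of its own. Each product is a neutral five-membered ring holding two carbons, two nitrogens and one oxygen, and C4 is now a stereocentre, drawn as one configuration.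

A gap is called only where it is larger than 1.0 kcal/mol; one set of geometries, from B3LYP-D3(BJ)/def2-SVP, serves both levels; every barrier below is an electronic energy in the gas phase; both members' barriers are counted from the separated molecules.

For the trifluoromethyl member the barrier at B3LYP-D3(BJ)/def2-SVP is 2.0 kcal/mol, for the methyl member it is 5.5 kcal/mol, a gap of 3.5 kcal/mol with the trifluoromethyl member as the lower.

The trifluoromethyl member comes to a barrier of 6.8 kcal/mol at ωB97M-V/def2-TZVP, the methyl member to one of 8.8 kcal/mol: the two lie 2.0 kcal/mol apart, and the trifluoromethyl member has the lower barrier.

The change from B3LYP-D3(BJ)/def2-SVP to ωB97M-V/def2-TZVP moves the trifluoromethyl member's barrier by +4.8 kcal/mol and the methyl member's by +3.3 kcal/mol; with its sign, as the methyl member's barrier less the trifluoromethyl member's, the gap reads +3.5 kcal/mol and then +2.0 kcal/mol: a move of 1.5 kcal/mol.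

Over 70 counted pairs, made of 61 reactions of this class, the same change of level moves a barrier by 4.0 kcal/mol in the median and a pair's gap by 0.6 kcal/mol, sizes without sign; eight of ten gaps move by 1.0 kcal/mol or less; of the 59 pairs whose gap is called at B3LYP-D3(BJ)/def2-SVP, the order at ωB97M-V/def2-TZVP is the same in 45, the reverse in 1 and too close to call in 13; the count takes in this pair too.

Turning to a further pair of the class, what the gap is at B3LYP-D3(BJ)/def2-SVP serves as the estimate at ωB97M-V/def2-TZVP, and eight of ten stay within 1.0 kcal/mol of that; a barrier by itself moves by 4.0 kcal/mol in the median, at least twice as far as a gap (0.6 kcal/mol); what is counted is what the change of level does to a pair's gap, not the error of either level.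

Here the gap moves by 1.5 kcal/mol, which is beyond the allowance of 1.0 kcal/mol; the pair's order holds: the trifluoromethyl member has the lower barrier at B3LYP-D3(BJ)/def2-SVP and at ωB97M-V/def2-TZVP.

How often such an estimate holds was counted on some computed cases of the class; for further cases it may hold less often.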